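How does this step run, how high is its barrier, and what does its transition state look like: `C[C:9](=[CH2:2])[O:4][CH2:6][C:7]#[C:3]c1ccc(Br)cc1>>C[C:9]([CH2:2][C:3](c1ccc(Br)cc1)=[C:7]=[CH2:6])=[O:4]`?

On seeing only these structures, the forecaster pictured a single cyclic array of six atoms that would need no charged intermediate. As drawn, from left to right, this step is a propargyl Claisen-type [3,3]-sigmatropic rearrangement to an allene.

Let us read the drawing slowly. In the reactant, C9 carries a methyl group and a double bond to the methylene carbon C2, and O4 links C9 to the methylene carbon C6. C6 is attached to C7, and C7 is triple-bonded to C3, which bears the bromophenyl ring. Walk along that chain from C2 through C9, O4, C6 and C7 to C3 and you count six atoms. In the product, C3 carries the ring, C2 and a double bond to C7, C7 is doubly bonded to C6, and C9 is a ketone carbon bearing the methyl group. So C2-C3 forms, O4-C6 breaks, C9-O4 rises to a double bond and C2-C9 drops to a single bond.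

Now to the reasoning about the cost. The forecaster argued that a strong carbon-oxygen bond would have to be sacrificed. It also reasoned that the alkyne would have to bend toward the allene geometry. The forecaster expected the methyl group on C9 to lower the barrier modestly by favouring the emerging ketone. The bromophenyl ring on C3 was expected to help more directly, since it could delocalize the character that C3 takes on as the new bond forms. The forecaster assumed that the stiffness of the alkyne would push the barrier up a little. It weighed these effects into one expected figure for the barrier. For the geometry, the forecaster expected O4-C6 to be stretched well beyond its normal length. It expected the new C2-C3 contact to be still loose. The forecaster concluded that a moderately exothermic step with both bond changes in mid-course should have a central transition state.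

Now let us turn to the calculation. The optimised saddle point has a single imaginary frequency of 535i cm-1, and along the path the bonds change in one stage.

Start with the bond that breaks. The reactant has O4-C6 at 1.42 Å at the reactant end of the path, and the saddle point has O4-C6 at 1.79 Å at the transition state. The forecast of 1.90 Å for O4-C6 turned out 0.11 Å too long, which counts as a hit.

Next take the bond that forms. In the product it stands as C2-C3 at 1.52 Å at the product end of the path, and the saddle point has C2-C3 at 2.18 Å at the transition state. The forecast of 2.30 Å for C2-C3 turned out 0.12 Å too long, which counts as a hit.

Energy is the next question. Energies are given in enthalpy at ωB97M-V/def2-TZVP//B3LYP-D3(BJ)/def2-SVP in the gas phase and a barrier is counted from the minimum at the reactant end of the path, unless something else is named. From one end of the path to the other, the calculation arrives at a -25.1 kcal/mol reaction energy at ωB97M-V/def2-TZVP//B3LYP-D3(BJ)/def2-SVP in the gas phase, in enthalpy, between the minima at the two ends of the path. For the height of the barrier, on the geometries optimised at B3LYP-D3(BJ)/def2-SVP, the saddle point's and those of the minima on both sides, the barrier in enthalpy above the minimum at the reactant end of the path in the gas phase comes to 23.5 kcal/mol at B3LYP-D3(BJ)/def2-SVP, 29.4 kcal/mol at M06-2X/def2-TZVP, 24.8 kcal/mol at PBE0-D3(BJ)/def2-SVP, 23.9 kcal/mol at PBE0-D3(BJ)/def2-TZVP and 27.8 kcal/mol at ωB97M-V/def2-TZVP. The blind forecast of 29.0 kcal/mol for the barrier in enthalpy above the minimum at the reactant end of the path at ωB97M-V/def2-TZVP//B3LYP-D3(BJ)/def2-SVP in the gas phase turned out 1.2 kcal/mol too high, which counts as a hit.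

What of a solvent around the molecule? At B3LYP-D3(BJ)/def2-SVP, in electronic energy, the SMD (solvation model based on density) continuum model of acetonitrile in place of the gas phase moves the barrier, counted from the reactant at its lowest located minimum, by 0.1 kcal/mol: the two values count as about the same. For the other solvent, at B3LYP-D3(BJ)/def2-SVP, in electronic energy, the SMD (solvation model based on density) continuum model of toluene in place of the gas phase moves the barrier, counted from the reactant at its lowest located minimum, by 0.0 kcal/mol: the two values count as about the same.

That leaves the look of the transition state. By bond order is meant the Wiberg bond order in the IAO basis, by charge the IAO charge, at B3LYP-D3(BJ)/def2-SVP. Compare the oxygen on the two structures: the calculation has O4 with a charge of -0.34 e at the reactant end of the path and O4 with a charge of -0.40 e at the transition state. The carbon bonded to it has C6 with a charge of -0.05 e at the reactant end of the path and C6 with a charge of -0.12 e at the transition state.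

The saddle point has C2-C3 with a bond order of 0.35 and O4-C6 with a bond order of 0.52. Around these two stand C9-O4 with a bond order of 1.32 and C6-C7 with a bond order of 1.37. The remaining two bonds of the ring show C2-C9 with a bond order of 1.47 and C7-C3 with a bond order of 2.30. Measured against the two ends of the path, C2-C3 stands at 36% of its change in bond order, and O4-C6 stands at 45% of its change in bond order. The two forming and breaking bonds have made 40% of their change in bond order on average. The blind forecast that the transition state would be central holds: this is a central transition state.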